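`CC(C)/[CH:7]=[S+:4]/[O-:9].CC[C:8](C)=[CH2:6]>>CC[C@@:8]1(C)[C@H:7](C(C)C)[S:4][O:9][CH2:6]1`

`CC(C)/[CH:7]=[S+:4]/[O-:9].CCO[C:8](C)=[CH2:6]>>CCO[C@@:8]1(C)[C@H:7](C(C)C)[S:4][O:9][CH2:6]1`

One class holds both reactions shown: taken from left to right as drawn, either one is a 1,3-dipolar cycloaddition of a sulfine (a thiocarbonyl oxide) to an alkene.

The ethoxy member carries an ethoxy group where the ethyl member carries an ethyl group; this is the one change between the two drawings, and it lies in the alkene. On the left-hand side of each reaction stand two separate molecules. One is the sulfine, in which C7 bears an isopropyl group and a hydrogen and is doubly bonded to S4; S4 has a formal positive charge, and O9, bonded to S4, has a formal negative charge. The other is a terminal alkene, with C6 as its methylene end and C8 as its substituted carbon, which bears a methyl group and the varied group. On the right-hand side of each reaction stands one neutral molecule, a five-membered ring of C8, C7, S4, O9 and C6. The right-hand side has two bonds that the left-hand side lacks: C7-C8 forms, and O9-C6 forms. C7-S4 drops to a single bond, and C8-C6 drops to a single bond. The varied group sits on C8 on both sides, directly on an atom whose bonds change. In the ethoxy member an oxygen atom links it to C8; in the ethyl member a methylene carbon does.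

What is compared throughout is the electronic reaction energy at B3LYP-D3(BJ)/def2-SVP; a difference of 1.0 kcal/mol or less is too close to call; above that, the lower reaction energy is the more negative or less positive one; the structures of reactants and products were optimised once, in the gas phase, and both media use them; one definition serves both members: right-hand side less left-hand side, taken between the separate, relaxed molecules of the two sides.

In the gas phase, -39.7 kcal/mol is computed as the reaction energy of the ethyl member, -35.2 kcal/mol as that of the ethoxy member; the two differ by 4.5 kcal/mol, with the ethyl member the lower.

For the reaction energy in a conductor-like polarizable continuum model of toluene the calculation returns -38.3 kcal/mol for the ethyl member and -33.3 kcal/mol for the ethoxy member; the difference comes to 5.0 kcal/mol, and the lower value belongs to the ethyl member.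

The ethoxy member's reaction energy less the ethyl member's equals the energy of an exchange on paper, in which the ethoxy member's reaction runs forwards and the ethyl member's backwards.

As the medium changes, the ethyl member's reaction energy shifts by +1.4 kcal/mol, the ethoxy member's by +1.9 kcal/mol; the difference reads +4.5 kcal/mol in the gas phase and +5.0 kcal/mol in the conductor-like model of toluene and so changes by 0.5 kcal/mol.

From 376 reactions of this class 480 pairs were formed and counted: a reaction energy shifts by 1.8 kcal/mol in the median, a difference by 0.3 kcal/mol (sizes only); eight in ten differences change by 0.5 kcal/mol at most; of 374 pairs with a lower member in the gas phase, that member is still the lower in the conductor-like model of toluene in 364, the other one in none, and the call is too close in 10; this pair was itself counted.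

Looking ahead to the next pair of this class, take the difference in the conductor-like model of toluene to be its value in the gas phase: within 0.5 kcal/mol of that value eight times out of ten; of the 374 ranked pairs the ranking survives in 364; single reaction energies are shifted at least twice as much, 1.8 kcal/mol against 0.3 kcal/mol in the median; whether the continuum model is right in itself, these counts do not say.

The rule, applied to this pair, misses by 0.5 kcal/mol, within the 0.5 kcal/mol allowed; the ranking is the same both times: the ethyl member lies lower in the gas phase and in the conductor-like model of toluene.

How often such an estimate holds was counted on some computed cases of the class; for further cases it may hold less often.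

Oxidised sulfur needs a larger basis than def2-SVP. B3LYP-D3(BJ)/def2-SVP puts the gas-phase reaction energies too low: on the same geometries ωB97M-V/def2-TZVP gives -31.5 kcal/mol for the ethyl member and -25.8 kcal/mol for the ethoxy member.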